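`COC(=O)[C@@H]1[C@@H](OC)[C@:1]2(C)[N:6]=[CH:3][C@H:8]1[N:7]=[N:9]2`

Do C1-N9 and N7-C8 have to break, and which bonds have to be made, in `COC(=O)[C@@H]1[C@@H](OC)[C@:1]2(C)[N:6]=[CH:3][C@H:8]1[N:7]=[N:9]2>>COC(=O)[C@@H]1[C@@H](OC)[C:1](C)=[N:6][CH:3]=[CH:8]1.[N:7]#[N:9]`? The step drawn here, read from left to right, is a retro-Diels-Alder loss of dinitrogen from the bicyclic adduct of an azine and an alkene.

Start with what you are given, the reactant `COC(=O)[C@@H]1[C@@H](OC)[C@:1]2(C)[N:6]=[CH:3][C@H:8]1[N:7]=[N:9]2`. Its six-membered ring runs from C1 to N6, on to C3 and C8, then through the carbon with the ester group and the carbon with the methoxy group, and back to C1. A bridge of two nitrogen atoms joins C1 to C8, which have two ring atoms between them on either path round the ring. N9 is the bridge atom bonded to C1, N7 the one bonded to C8, and a double bond joins N7 and N9.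

What sits at the reacting atoms? C1 carries a methyl group and has no hydrogen; its other bonds go to N6, N9 and the methoxy-bearing carbon. C8 carries one hydrogen and is bonded to C3, N7 and the ester-bearing carbon. C3 carries one hydrogen and has a double bond to N6.

So what changes? C1-N9 breaks and N7-C8 breaks, and no bond forms between atoms that were apart. The bridge leaves as `[N:7]#[N:9]`, in which N9-N7 is a triple bond. In the ring of `COC(=O)[C@H]1[CH:8]=[CH:3][N:6]=[C:1](C)[C@@H]1OC`, C1-N6 rises to a double bond, C3-N6 drops to a single bond, and C8-C3 rises to a double bond.

The geometries come from B3LYP-D3(BJ)/def2-SVP; the barriers, electronic energies in the gas phase, count from the reactant at its lowest located minimum. +3.2 kcal/mol: by so much this step's barrier moves from B3LYP-D3(BJ)/def2-SVP, 6.6 kcal/mol, to ωB97M-V/def2-TZVP, 9.8 kcal/mol. Of its class 376 steps are computed alike: for them that move has a median of +3.3 kcal/mol, and eight of ten lie between +2.8 kcal/mol and +3.8 kcal/mol: this step lies inside that span. For a next step of this class computed alike, add the class's median to its barrier at B3LYP-D3(BJ)/def2-SVP and allow 0.5 kcal/mol either way for the barrier at ωB97M-V/def2-TZVP: it held in eight of ten or more of these steps. This step's own two misses: 3.2 kcal/mol with nothing added, 0.1 kcal/mol with the median added (9.9 kcal/mol against 9.8 kcal/mol); the second is within the allowance. This step belongs to the 376 steps counted.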